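The bonds to be made and broken stand in the labelled reaction `C[SiH:4](C)[C@H:6]1[CH:5]=[CH:8][CH:1]=[C:3]1C(F)(F)F>>C[SiH:4](C)[C@@:3]1(C(F)(F)F)[CH:6]=[CH:5][CH:8]=[CH:1]1`: Si4-C3 forms and Si4-C6 breaks. Si4 keeps its hydrogen and its two methyl groups, so the dimethylsilyl group travels as one unit.

Where does that group start, and where does it land? In the reactant `C[SiH:4](C)[C@H:6]1[CH:5]=[CH:8][CH:1]=[C:3]1C(F)(F)F`, C6 is the one saturated ring carbon, and it carries Si4 and a hydrogen. The five-membered ring runs from C6 through C5, C8, C1 and C3 and back to C6. C3 carries the trifluoromethyl group and is bonded directly to C6. The silicon therefore moves between two neighbouring ring atoms, and it lands on the carbon with the trifluoromethyl group.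

What happens to the double bonds of the ring? The reactant has them at C8-C5 and C3-C1. The product `C[SiH:4](C)[C:3]1(C(F)(F)F)[CH:6]=[CH:5][CH:8]=[CH:1]1` has them at C6-C5 and C1-C8. C6-C5 rises to a double bond and C1-C8 rises to a double bond. C3-C1 drops to a single bond and C8-C5 drops to a single bond.

What does this do to the two carbons at the ends of the shift? C3 begins as a ring carbon in a double bond and ends as the saturated ring carbon, bearing both Si4 and the trifluoromethyl group. C6 keeps its hydrogen and becomes a ring carbon in a double bond.

What stays as it was? The ring keeps its five atoms, and no ring bond breaks. In both structures the ring's two double bonds are separated by one single bond. The trifluoromethyl group stays on C3 throughout.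

How high is the barrier of this shift? Each number in a solvent rests on single points at the gas-phase geometries, in electronic energy at B3LYP-D3(BJ)/def2-SVP, and is set against the gas phase; the barrier is counted from the minimum at the reactant end of the path; up to 0.5 kcal/mol counts as about the same. In the calculation, the passage of Si4 from C6 to C3 has a barrier of 15.7 kcal/mol in the gas phase. In the conductor-like model acetonitrile lowers the barrier by 0.1 kcal/mol and toluene lowers it by 0.1 kcal/mol: both count as about the same as in the gas phase. In SMD acetonitrile lowers the barrier by 0.1 kcal/mol and toluene leaves it unchanged to the tenth of a kcal/mol: both count as about the same as in the gas phase. Which of the two continuum models is used, the conductor-like one or SMD, moves the barrier by no more than 0.5 kcal/mol for either solvent.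

Charges are IAO charges. The labelled atoms are the silicon Si4 and the ring carbons C1, C3, C5, C6 and C8, and at them Si4-C3 forms, Si4-C6 breaks, C6-C5 rises to a double bond, C1-C8 rises to a double bond, C3-C1 drops to a single bond and C8-C5 drops to a single bond. The labelled atoms bear about as much charge, whatever its sign, at the transition state as at the reactant end of the path. In every 100 steps computed alike whose labelled atoms bear about as much charge, signs aside, at the transition state, acetonitrile in the conductor-like model lowers the barrier in 48, raises it in 17 and leaves it about the same in 35: this step belongs to the 35 with about the same barrier; in SMD acetonitrile leaves this step's barrier about the same.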